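A: Looking at `[N:4](/c1ccc(F)cc1)=[CH:5]/c1coc(SC)n1.C1[CH:10]=[C:6](CCO1)[N:3]1CCC[C@H]1[C:7](=O)[OH:9]>>c1(ccc(F)cc1)[NH:4][C@H:5](c1nc(oc1)SC)[C@H:10]1COCC/[C:6]1=[N+:3]1\CCC[C@H]1[C:7](=O)[O-:9]`, the forecaster reasoned that N4 would take the acid proton H9 readily. It reasoned that an imine nitrogen would be much more basic than a carbonyl oxygen, even with the fluorophenyl group lowering that basicity.

B: The step is an addition of a proline enamine to an imine. Where did the forecaster put the proton at the transition state?

A: It expected H9 to have largely moved to N4. The forecaster reasoned that the imine would become strongly electrophilic only once protonated. It expected H9 to sit closer to N4 than to O9.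

B: And the forming carbon-carbon bond?

A: The forecaster expected C5-C10 to be partial but fairly advanced. It argued that the attack would have to build iminium character at C6 and N3. It reasoned that the gas phase would disfavour charge separation, pushing the transition state later and tightening the forming bond.

B: What did it make of the energy?

A: It expected a strong attraction between the acid and the imine to hold the two partners below the separate molecules. It also expected a hard climb above that pair, because a zwitterion would be developing in the gas phase. The forecaster concluded that the climb would exceed the attraction and leave a positive barrier.

B: What do the drawn sides themselves show?

A: In the reactants H9 sits on O9 of the acid, C5 and N4 share the imine double bond, and C6 and C10 share the enamine double bond, with N3 on C6. In the product C5-C10 and N4-H9 are new bonds and H9-O9 is lost. C6-C10 falls to a single bond, N3-C6 becomes double with a positive charge on N3, C5-N4 becomes single, and O9 carries a negative charge.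

B: Now the calculation. Take the proton.

A: The saddle point has N4-H9 measuring 1.03 Å in the transition structure, and the forecast of 1.12 Å for N4-H9 proved 0.09 Å too long. The product has N4-H9 of length 1.01 Å at the product end.

B: And the acid side of that proton?

A: The reactant shows H9-O9 measuring 0.99 Å at the start of the path, and the saddle point shows an H9-O9 separation of 1.81 Å at the saddle.

B: What of the carbon-carbon bond?

A: The optimised saddle point has C5-C10 measuring 2.18 Å at the saddle. Concerning that distance, the forecast of 2.05 Å for C5-C10 was 0.13 Å too short. The product carries C5-C10 of length 1.58 Å at the path's end.

B: What bond orders go with those lengths?

A: Wiberg bond orders come from GFN2-xTB. The forming bonds show C5-C10 with a bond order of 0.37 in the transition state and N4-H9 with a bond order of 0.85, and the breaking one has H9-O9 with a bond order of 0.05. Around the enamine, the calculation places C6-C10 with a bond order of 1.35 and N3-C6 with a bond order of 1.39. On the imine and the acid stand C5-N4 with a bond order of 1.35 and O9-C7 with a bond order of 1.49.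

B: And the energy?

A: Gas-phase electronic energy is meant, counted from the separate molecules. OrbMol v2 (a neural network potential) gave the geometries and energies. The step comes with a reaction energy that comes to -12.4 kcal/mol between the separate, relaxed molecules of the two sides.

B: How high is the saddle point?

A: The computation returns a 4.3 kcal/mol barrier. The blind forecast of 5.0 kcal/mol for the barrier was 0.7 kcal/mol too high. The barrier is that of a single initial conformer. The potential was built to copy ωB97M-V/def2-TZVPD. A correction fitted to DFT on related steps lowered the energy of the saddle point by three tenths of a kcal/mol. The electronic energies include no zero-point energy, while a hydrogen moves in this step.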